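`O=S(=O)(c1ccc(Cl)cc1)N1c2ccccc2CC[C@H]1C[C:7]([N:1]1[CH2:4][CH2:8][CH:3]([NH:9]Cc2cccs2)[CH2:6][CH2:5]1)=[O:2]`

The rings come first, as they answer your question of what moves here: a benzene ring fused to a saturated nitrogen ring, a chlorobenzene ring held on that nitrogen through a sulfonyl group, a piperidine joined to the saturated ring through a methylene and the carbonyl carbon C7, and a thiophene at the far end. Here is the molecule: `O=S(=O)(c1ccc(Cl)cc1)N1c2ccccc2CC[C@H]1C[C:7]([N:1]1[CH2:4][CH2:8][CH:3]([NH:9]Cc2cccs2)[CH2:6][CH2:5]1)=[O:2]`. The piperidine nitrogen N1 is an amide nitrogen, bonded to C7, which carries O2. Walking round the ring, we pass N1, C4, C8, C3, C6 and C5, then return to N1. C3 sits opposite N1 and carries N9, whose methylene leads to the thiophene. A neural network potential named OrbMol v2 provided structures and energies. All of the piperidine ring atoms belong to the moving part, while the fused rings and the sulfonyl group stay outside it. The step is a piperidine ring leaving its chair. The drawing leaves several things open. Which way does N9 point at the start? What shape does the ring reach? How much does its pucker change along the way? What does the amide bond do? What does the step cost in energy? Let us take them in turn. N9 on C3 is equatorial in the starting chair. A chair stands at the start and a boat-like form at the end. The inverted chair lies beyond this step and was left out. The total pucker of the ring is 0.57 Å in the chair, 0.59 Å at the top of the barrier and 0.72 Å in the boat-like form. The twist about C7-N1 (zero when flat) measures about 0° at the top of the barrier. Now for the energy. Gas-phase electronic energy is meant, measured from the starting minimum. The path crosses a saddle point 2.5 kcal/mol above the start. The path was followed from one initial conformer. The end lies at -0.4 kcal/mol against the start, which counts as level. The potential aims to copy ωB97M-V with def2-TZVPD.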